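`C[C:8](N)([CH:2]=[CH2:4])[NH2:3]`

One carbon, C8, carries four groups as drawn: a methyl group, two amino groups and a vinyl group. The reaction is `C[C:8](N)([CH:2]=[CH2:4])[NH2:3]>>C[C:8]1(N)[CH2:4][CH:2]1[NH2:3]`. A carbon-carbon bond forms, a carbon-nitrogen bond forms, a carbon-nitrogen bond breaks and a carbon-carbon double bond becomes a single bond: this step and the other members of its class, steps that start from one molecule, taken from two public data sets and computed anew, share this pattern of bonds. Membership goes by the changing bonds and by which of them share an atom, not by what else the molecule bears; the largest member has 10 non-hydrogen atoms.

Of the two amino groups on C8, the one that reacts is the one with nitrogen N3, which bears two hydrogens and is bound to C8 alone. The other amino group carries no label. The vinyl group is attached to C8 through C2, a carbon with one hydrogen, and ends in C4, a methylene end with two hydrogens. C8 itself bears no hydrogen, and it stands between a pair of nitrogens and the double bond of the vinyl group. In the step, C8-N3 breaks, C8-C4 forms, N3-C2 forms, and C2-C4 drops to a single bond. The product has a new three-membered carbon ring made of C8, C2 and C4: C2 now bears the amino group of N3 and one hydrogen, C4 is a ring methylene, and C8 bears the methyl group and the unlabelled amino group. In the calculation, the reacting atoms at the saddle point form a ring of four atoms.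

In this class one molecule passes through the saddle point; its barriers here are measured from the minimum at the reactant end of the path, at B3LYP-D3(BJ)/def2-SVP, gas phase, on that level's own geometries and harmonic frequencies. At absolute zero the vibrations still hold energy, the zero-point energy; its change up to the saddle point corrects the electronic barrier. The electronic barrier of this step, 71.1 kcal/mol, becomes 67.2 kcal/mol with zero-point energy: the correction amounts to -3.9 kcal/mol. 180 steps of the class are counted: their median correction is -2.0 kcal/mol, and four of five run from -3.8 kcal/mol to -1.2 kcal/mol; this step's correction lies under that range. The rule to carry over: electronic barrier less 2.0 kcal/mol gives the barrier with zero-point energy, within 1.8 kcal/mol for at least four in five counted steps. Checked on this step itself: 69.1 kcal/mol from the rule, 67.2 kcal/mol from the calculation, a distance of 1.9 kcal/mol, outside the margin.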